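Student: Which number is "the barrier" of this step, `c1cccc(c1)C(c1ccccc1)=CCC[N:1]1C[C@H](O)C[C@H]1C(O)=O.[CH2:7]([Br:3])C=C>>C=C[CH2:7][N@@+:1]1(CCC=C(c2ccccc2)c2ccccc2)C[C@H](O)C[C@H]1C(=O)O.[Br-:3]`, when several different values can be quoted for it?

Tutor: Look at the two bonds that change: N1-C7 forms and C7-Br3 breaks. The substrate carries a five-membered ring with a carboxylic acid group and a hydroxyl group on it. N1 belongs to that ring and bears three carbons in the substrate. In the allyl bromide, C7 is the methylene carbon between the vinyl group and Br3. In the product, N1 bears four carbons and a positive formal charge, and Br3 stands alone as bromide. As drawn, the step is an SN2 attack on an alkyl halide by a tertiary amine.

One and the same saddle point can carry several correct numbers. So ask two questions of any value you meet. In which kind of energy is the height given? From which zero is it counted?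

A height needs a convention, and here gas-phase electronic energy is meant, measured from the isolated molecules, save where noted. Both energies and geometries come from a neural network potential named OrbMol v2. Under that convention, the saddle point of this step has a 22.3 kcal/mol barrier in electronic energy above the separate molecules. The path was traced from a single initial conformer.

Now take the kind of energy. The treatment of low modes after Grimme gives each vibration an entropy between that of a harmonic oscillator and that of a free rotor, the softer the vibration the closer to the rotor, while zero-point energy and enthalpy stay harmonic. With that treatment in hand, in free energy (298 K, 1 atm, low modes after Grimme), the barrier from the separate molecules lies 17.0 kcal/mol higher than in electronic energy. The same saddle point then carries a 39.3 kcal/mol barrier in free energy above the separate molecules.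

Now take the zero of the count, for two partners can supply a second one. From the complex of both partners the electronic barrier is 9.8 kcal/mol higher than from the separated molecules. The saddle point then carries a 32.1 kcal/mol barrier in electronic energy above the partners' complex. Turning once more to free energy, the step has a 35.1 kcal/mol barrier in free energy above the two partners' complex. The potential aims to copy ωB97M-V with def2-TZVPD.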